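Question: for the addition `C=[C:5]=[C:2]=C.N=[C:6]=[O:4]>>[H]/N=[C:6]1/[O:4][C:2](=C)[C:5]1=C`, which bonds change, what does the transition state look like, and how high is the barrier?

The structures as drawn give the first part of the answer. In the reactant `C=[C:5]=[C:2]=C`, C5 and C2 are the two inner carbons of a chain of four carbons held by three double bonds in a row, and each of them carries a terminal methylene group. In the reactant `N=[C:6]=[O:4]`, C6 sits between a nitrogen that bears one hydrogen and the oxygen O4, and is doubly bonded to each. In the product `[H]/N=[C:6]1/[O:4][C:2](=C)[C:5]1=C`, the four labelled atoms make up a ring of four atoms. Two new bonds are needed for that ring. C5-C6 forms, and C2-O4 forms. Within the ring, C2-C5 drops to a single bond, and C6-O4 drops to a single bond. The two methylene groups and the imine group stay as double bonds that point out of the ring.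

From the structures alone, the forecaster reasoned that the inner double bond of the four-carbon chain would act as the nucleophile. It reasoned that C6 should be the electrophilic site, since nitrogen and oxygen were both thought to pull electron density from it. The forecaster therefore expected the carbon-carbon bond to be the more developed of the two new bonds at the transition state. The oxygen was expected only to begin its approach to C2, while negative charge would gather on O4 and positive character would build on C2. The forecaster thought that the neighbouring methylene group would stabilise that positive character. For the barrier, the forecaster argued that this polar, uneven bonding should avoid the penalty of a four-centre addition, though it judged that the electrophile would be a moderate one and that the small ring would cost energy.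

Now the geometry of the transition state, in which the reacting atoms form a ring of four atoms. The calculation gives 1.73 Å for C5-C6 and 2.25 Å for C2-O4 at the transition state. For the carbon-carbon distance, the forecast of 2.00 Å for C5-C6 came out 0.27 Å too long. For the carbon-oxygen distance, the forecast of 2.35 Å for C2-O4 came out 0.10 Å too long, which counts as a hit.

How far has each bond come? A word on terms: by bond order is meant the Wiberg bond order in the IAO basis, by charge the IAO charge, at B3LYP-D3(BJ)/def2-SVP on the data set's geometries. On the two new bonds, C5-C6 stands at 60% of its change in bond order at the transition state, and C2-O4 stands at 16% of its change in bond order. On which bond is further along: the blind forecast that C5-C6 would be further along than C2-O4 at the transition state holds: at the transition state, C2-O4 is less advanced than C5-C6. For the other two bonds of the ring the calculation gives a bond order of 1.34 for C2-C5 at the transition state and a bond order of 1.46 for C6-O4. How is the charge spread over the ring? The calculation puts -0.53 e on O4 and 0.24 e on C2. On the position of the saddle point: on average the two forming bonds stand at 38% of their change in bond order, and this is an early transition state.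

The energies remain, and their convention is this: the level is B3LYP-D3/TZVP in the gas phase and the energies are given in electronic energy, unless something else is named; a barrier is counted from the separate reactants, each as the data set optimised it on its own. The energies are the RGD1 data set's own, at B3LYP-D3/TZVP; the set assigned the saddle point to this reaction with a trained classifier and reports no path followed from it at a DFT level; bond orders and charges are ours, at B3LYP-D3(BJ)/def2-SVP on the data set's geometries. For the forward reaction the calculation gives a barrier of 52.1 kcal/mol in electronic energy at B3LYP-D3/TZVP in the gas phase (above the separate reactants, each as the data set optimised it on its own). Held against that value, the blind forecast of 22.0 kcal/mol for the barrier in electronic energy at B3LYP-D3/TZVP in the gas phase (above the separate reactants, each as the data set optimised it on its own) came out 30.1 kcal/mol too low. Comparing the two sides, the calculation gives a reaction energy of -7.9 kcal/mol in electronic energy at B3LYP-D3/TZVP in the gas phase (between the molecules of the two sides, each as the data set optimised it on its own). For the way back, opening the ring, it gives a 60.0 kcal/mol reverse barrier in electronic energy at B3LYP-D3/TZVP in the gas phase (above the product as the data set optimised it on its own).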